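In `CC(=O)[C:9]#[N+:8][S-:1].C[CH:6]=[O:7]>>CC(=O)[C:9]1=[N:8][S:1][O:7][C@H:6]1C`, an acetyl group sits on C9 of the nitrile sulfide, and a methyl group and a hydrogen sit on C6 of acetaldehyde. As drawn, from left to right, this step is a 1,3-dipolar cycloaddition of a nitrile sulfide to a carbonyl group. This way round is one of two ways in which these two partners could add; calculation alone does not settle which way such partners take in an experiment. In the nitrile sulfide, C9 is triple-bonded to N8, which carries a formal plus charge, and S1, bonded to N8 at the end of the chain, carries a formal minus charge. In acetaldehyde, C6 is double-bonded to O7. Two bonds form, C9-C6 and S1-O7. C6-O7 drops to a single bond, and the triple bond C9-N8 becomes a double bond. New in the product is an uncharged five-membered ring of C9, N8, S1, O7 and C6, in which C6 is a stereocentre bearing O7, C9, the methyl group and a hydrogen. Electronic energies in the gas phase, barriers from the separated molecules; both levels on geometries from B3LYP-D3(BJ)/def2-SVP. This step's barrier is 17.7 kcal/mol at B3LYP/def2-SVP and 11.2 kcal/mol at B3LYP-D3(BJ)/def2-SVP: it moves by -6.5 kcal/mol. The class's own record, 52 steps computed alike: a median move of -7.7 kcal/mol, eight of ten from -9.1 kcal/mol to -6.0 kcal/mol: this step lies inside that span. For a next step of this class computed alike, add the class's median to its barrier at B3LYP/def2-SVP and allow 1.7 kcal/mol either way for the barrier at B3LYP-D3(BJ)/def2-SVP: no fewer than eight of ten counted steps lay within the allowance. Left as it stands, this step's 17.7 kcal/mol at B3LYP/def2-SVP lies 6.5 kcal/mol from its barrier at B3LYP-D3(BJ)/def2-SVP; adding the median gives 10.0 kcal/mol and leaves 1.2 kcal/mol: within the allowance. The 52 steps counted do not include this step.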